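`C[N+:1]([CH-:8][C:2](C1CCC1)=[CH2:4])=[CH2:6]>>C[N:1]1[CH:8]=[C:2](C2CCC2)[CH2:4][CH2:6]1`

`C[N+:1]([CH-:8][C:2](F)=[CH2:4])=[CH2:6]>>C[N:1]1[CH:8]=[C:2](F)[CH2:4][CH2:6]1`

Each of the two reactions drawn here, read from left to right, is a 1,5-electrocyclisation of a C-vinyl azomethine ylide.

The single change between the two structures is the group on C2: the cyclobutyl member carries a four-membered carbon ring there, joined through one ring carbon, and the fluoro member carries a fluorine atom. The rest of the two reactants is identical. Each is an open chain of five heavy atoms with a methylene carbon at either end. N1 bears a methyl group and a formal positive charge and is double-bonded to the methylene carbon C6. C8 carries one hydrogen and a formal negative charge and links N1 to C2, and C2 is double-bonded to the methylene carbon C4. In both reactions one bond forms, C6-C4, between the two methylene ends, and no bond breaks. N1-C6 drops to a single bond, C2-C4 drops to a single bond, and C8-C2 rises to a double bond. The changed group stands in none of these bonds. Its atom, C2, is next to C4, which gains the new bond. Each product is a neutral five-membered ring holding one nitrogen, which keeps its methyl group. In that ring a double bond joins C8 and C2, and C4 and C6 are methylene carbons.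

Both kinds of energy are asked on one set of geometries, optimised at B3LYP-D3(BJ)/def2-SVP, with the harmonic frequencies from there; at 1.0 kcal/mol or less a gap counts as too close to call; both members' barriers are counted from the reactant at its lowest located minimum; all barriers here come from one level, B3LYP-D3(BJ)/def2-SVP, in the gas phase; zero-point-corrected means that the zero-point energy of the harmonic vibrations is added to the electronic energy.

The cyclobutyl member's barrier stands at 10.3 kcal/mol and the fluoro member's at 12.8 kcal/mol in electronic energy; the cyclobutyl member's is the lower by 2.5 kcal/mol.

The barriers in the zero-point-corrected energy are 10.1 kcal/mol for the cyclobutyl member and 12.7 kcal/mol for the fluoro member; between the two lies a gap of 2.6 kcal/mol, the cyclobutyl member being the lower.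

The change from electronic energy to the zero-point-corrected energy moves the cyclobutyl member's barrier by -0.2 kcal/mol and the fluoro member's by -0.1 kcal/mol: the gap (the fluoro member's barrier less the cyclobutyl member's) goes from +2.5 kcal/mol to +2.6 kcal/mol and so moves by 0.1 kcal/mol.

Among 123 counted pairs that 79 reactions of the class form, a barrier's move has a median size of 0.2 kcal/mol, a gap's move one of 0.1 kcal/mol, and eight of ten gaps move by no more than 0.3 kcal/mol; 61 of the pairs have a gap that is called in electronic energy: in the zero-point-corrected energy the order is kept in 61 of these, turned round in none and too close to call in none; this pair is among those counted.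

For a further pair of this class, the gap in the zero-point-corrected energy is usually found within 0.3 kcal/mol of the gap in electronic energy; a barrier by itself moves by 0.2 kcal/mol in the median, at least twice as far as a gap (0.1 kcal/mol); how true the harmonic treatment is lies outside these numbers.

This pair's gap moves by 0.1 kcal/mol, within the 0.3 kcal/mol that eight of ten keep; the pair's order holds: the cyclobutyl member has the lower barrier in electronic energy and in the zero-point-corrected energy.

How often such an estimate holds was counted on some computed cases of the class; for further cases it may hold less often.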